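One bond has to be made and one broken in `[H]/N=[C:5](/[C:8](O)=[O:7])[C:3](C)=O>>C[C:3](=O)[O:7][C:8](O)=[C:5]=N`: C3-O7 forms and C5-C3 breaks. A class means here the same pattern of bonds that form, break or change their order, between the same elements; its members are steps of two public data sets, computed anew. The reactant is an open chain of four carbons, counting the methyl carbon, with no ring anywhere in it. Its centre is C5, an imine carbon: a double bond runs from C5 to a nitrogen, and that nitrogen carries one hydrogen. C5 has two carbon neighbours. One is C3, the carbonyl carbon of an acetyl group, which bears a methyl group and a doubly bonded oxygen. The other is C8, the carbon of a carboxylic acid, which bears a hydroxyl group and the doubly bonded oxygen O7. Read along the chain, O7 is two bonds away from C5, with C8 between them, and C3 is the atom that has to cross that gap. The whole acetyl group shifts as a unit from carbon to oxygen: it is bonded to C5 on the left of the arrow and to O7 on the right. The bonds between those atoms change with it: C8-O7 drops to a single bond, and C8-C5 rises to a double bond. At the saddle point the reacting atoms form a ring of four atoms, C3, C5, C8 and O7. The hydroxyl group on C8, the methyl group on C3 and the hydrogen on nitrogen stay attached where they are drawn. What is new in the product is an ester link from the acetyl group through O7 to C8, and a ketenimine unit: C5 now bears two double bonds, one to C8 and one to nitrogen. Barriers from the minimum at the reactant end of the path, in electronic energy, in the gas phase, on geometries optimised at B3LYP-D3(BJ)/def2-SVP. Between M06-2X/def2-TZVP and ωB97M-V/def2-TZVP this step's barrier moves by -0.4 kcal/mol: from 65.5 kcal/mol to 65.1 kcal/mol. In its class, 241 steps computed alike, the same change comes to -0.4 kcal/mol in the median and to between -1.3 kcal/mol and +0.7 kcal/mol in eight of ten: this step lies inside that span. Between M06-2X/def2-TZVP and ωB97M-V/def2-TZVP the class's median move is small, -0.4 kcal/mol: on a next step of this class computed alike it is the allowance that counts: 1.1 kcal/mol around the barrier at M06-2X/def2-TZVP with the median added, as in eight of ten or more of these steps. On this step itself 65.5 kcal/mol with the median added gives 65.1 kcal/mol, 0.0 kcal/mol from the 65.1 kcal/mol at ωB97M-V/def2-TZVP: within that allowance; with nothing added the two barriers lie 0.4 kcal/mol apart; this step is one of the 241 steps counted.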